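Student: How high is the barrier when the isopropenyl group of this ketene shifts to the ketene carbon, and how close did a forecast from the drawings alone come?

Let us begin with what the forecaster could see, and what not. It had the drawn reactant `C=[C:6](C)[C@@H:1](C)[CH:5]=[C:2]=O`, the drawn product `C=[C:6](C)[C:2](=O)/[CH:5]=[CH:1]/C`, the list of bonds that change, and the level and medium of the calculation. It had no energy, no length and no bond order.

The drawings themselves say this. In the reactant, C6 carries a methyl group and a methylene group and is bonded to C1, which bears a methyl group and a hydrogen. C1 is bonded to C5, and C5 is doubly bonded to C2, the carbon that also carries the oxygen. In the product, C6 is bonded to C2. Between the two pictures C6-C1 breaks and C2-C6 forms. C2-C5 drops to a single bond, and C5-C1 rises to a double bond. The four atoms C1, C5, C2 and C6 make up the ring of the transition state.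

Now the forecast. The forecaster reasoned that the substituents on C6 would stabilise partial radical or cationic character there as the old bond loosens. It reasoned that the neighbouring methylene could lend its pi electrons to the migrating centre, so that the shift should be easier than that of a plain alkyl group. The forecaster thought that C2 would take up the new bond readily, since the carbon-oxygen pi system could accept electron density. Against this, the forecaster argued that C6 would have to bridge C1 and C2 over C5 in a tight, near-cyclic arrangement, and it expected the barrier to reflect both considerations. For the geometry, the forecaster expected both partial bonds to be long and alike, with the breaking bond expected to be slightly the longer. The forecaster concluded that the transition state would be central.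

Then the calculation, geometry before energy. The saddle point shows C6-C1 at 1.86 Å and C2-C6 at 1.71 Å at the transition state. To ask how far each bond has changed we need a definition: the bond orders are of Wiberg's kind, in the IAO basis and the charges are IAO charges, at B3LYP-D3(BJ)/def2-SVP on the data set's geometries. With it, the calculation gives a C6-C1 bond order of 0.57 at the transition state and a C2-C6 bond order of 0.66. On how far each has come: C6-C1 has made 43% of its change in bond order, and C2-C6 has made 69% of its change in bond order. For the pair, the two forming and breaking bonds have made 56% of their change in bond order on average. The other two bonds of the ring show a C2-C5 bond order of 1.38 and a C5-C1 bond order of 1.23.

For the energies, a convention is needed: what follows is electronic energy at B3LYP-D3/TZVP in the gas phase wherever nothing else is named, with each barrier counted from the reactant as the data set optimised it on its own. The saddle point and the energies, at B3LYP-D3/TZVP, come from the RGD1 data set, which assigned the saddle point to this reaction with a trained classifier and reports no path followed from it at a DFT level; ours, on the data set's geometries, are the bond orders and charges, at B3LYP-D3(BJ)/def2-SVP. The data set lists this step in the opposite direction: the side told here as the reactant is the one that it lists as the product, and the barrier told here is counted from the data set's own energies of the saddle point and of that side.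

For the shift itself the calculation gives a barrier of 61.6 kcal/mol in electronic energy at B3LYP-D3/TZVP in the gas phase (above the reactant as the data set optimised it on its own). Between the two sides it gives a -7.7 kcal/mol reaction energy in electronic energy at B3LYP-D3/TZVP in the gas phase (between the molecules of the two sides, each as the data set optimised it on its own). For the way back it gives a reverse barrier of 69.3 kcal/mol in electronic energy at B3LYP-D3/TZVP in the gas phase (above the product as the data set optimised it on its own).

Now the verdicts, item by item. On the barrier: the blind forecast of 31.0 kcal/mol for the barrier in electronic energy at B3LYP-D3/TZVP in the gas phase (above the reactant as the data set optimised it on its own) was 30.6 kcal/mol too low. On the breaking bond: the blind forecast of 2.12 Å for C6-C1 at the transition state was 0.26 Å too long. On the forming bond: the forecast of 2.05 Å for C2-C6 was 0.34 Å too long. On the position of the transition state: the blind forecast that the transition state would be central holds: the transition state is central.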